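`[H]/[N:3]=[C:9](\O)[N:8](C)[C:4](C)(C)C`

C4-N3 has to be made and C4-N8 has to be broken in `[H]/[N:3]=[C:9](\O)[N:8](C)[C:4](C)(C)C>>C/[N:8]=[C:9](\O)[NH:3][C:4](C)(C)C`. The steps classed with this one are steps that start from one molecule, taken from a public data set and computed anew; they share one pattern of bonds with it: a carbon-nitrogen bond forms, a carbon-nitrogen bond breaks, a carbon-nitrogen single bond becomes a double bond and a carbon-nitrogen double bond becomes a single bond. For the class it counts which bonds change and which of them share an atom, nothing else in the molecule; no member has more than 9 non-hydrogen atoms.

The starting material is one neutral molecule built around C9. That carbon has three neighbours: a hydroxyl oxygen, N3 through a double bond, and N8 through a single bond. N3 carries one hydrogen and nothing else. N8 has three neighbours: C9, a methyl group and C4. C4 is the central carbon of a tert-butyl group, with three methyl groups and N8 as its four neighbours, and it has no hydrogen of its own. The two nitrogens on C9 are therefore very different as drawn: one bears a hydrogen, the other bears two carbon groups.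

One molecule goes in and one isomer comes out, and C4 is the carbon that changes its nitrogen partner. C4-N8 breaks, and C4-N3 forms as the new bond. N8-C9 rises to a double bond, and C9-N3 drops to a single bond. At the saddle point the reacting atoms C4, N3, C9 and N8 form a ring of four atoms. In the product, N3 now bears the tert-butyl group and its hydrogen, and N8 bears the methyl group as its one substituent.

In this class one molecule passes through the saddle point; its barriers here are measured from the minimum at the reactant end of the path, at B3LYP-D3(BJ)/def2-SVP, on that level's own geometries and harmonic frequencies, the gas ideal at 1 atm, 298.15 K. Zero-point energy, thermal enthalpy and entropy all change on the way up; the first two changes, and minus the temperature times the third, make the electronic barrier a free energy of activation. In free energy the barrier of this step reads 64.2 kcal/mol, in electronic energy 68.8 kcal/mol: they differ by the correction, -4.6 kcal/mol. By itself the entropy term is -1.5 kcal/mol: on one molecule's way to the saddle point, translation and nearly all rotation stay as they were. Four in five of 76 counted steps of the class show a correction from -3.2 kcal/mol to -0.7 kcal/mol, median -1.8 kcal/mol; this step's correction lies under that range. On a further step of the class take 1.8 kcal/mol off the electronic barrier and keep a margin of 1.4 kcal/mol: that held in at least four of five counted steps. What the median correction gives here, 67.0 kcal/mol, misses the computed 64.2 kcal/mol by 2.8 kcal/mol: outside the margin.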